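What the forecaster could see was a drawing and a list of the bonds that change, and what it could not see was any number from the calculation. The drawing is this reaction: `C[NH:2][C:8](C)(C)[C:5](N)=[O:4]>>C[NH:2][C@:5]1(N)[O:4][C:8]1(C)C`.

Read it as you would read any scheme. On the left, C8 is a quaternary carbon: it carries two methyl groups, the methylamino nitrogen N2 and the carbonyl carbon C5. C5 carries an amino group and the double bond to O4, so the left side is a plain amide. On the right, C5, O4 and C8 make a three-membered ring, and C5 holds both nitrogens while C8 keeps its two methyl groups. Four bonds are involved. N2-C5 forms and C8-O4 forms. C8-N2 breaks. C5-O4 drops to a single bond. The methylamino nitrogen moves from one carbon to its neighbour, and the oxygen closes onto the carbon that the nitrogen leaves.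

A chemist with only this in hand would count the cost. The forecaster reasoned that the product would give up the stabilisation of the amide. It expected a strong carbon-oxygen double bond to be traded for a single bond inside a three-membered ring. The forecaster thought that two nitrogens on one ring carbon would leave that ring prone to open. The product should then lie much higher in energy than the reactant. The forecaster concluded that the transition state should look like the product and be late. At that point C8-N2 should be stretched and well on its way to breaking, and C8-O4 should be substantially formed. Then the forecaster guessed a figure for the barrier from these costs, and it guessed a length for each of those two bonds.

Now the calculation. Barriers are counted from the minimum at the reactant end of the path; unless something else is named they are given in electronic energy, in the gas phase, at B3LYP-D3(BJ)/def2-SVP. For the overall change it holds a reaction energy in electronic energy between the minima at the two ends of the path at B3LYP-D3(BJ)/def2-SVP in the gas phase that comes to 33.0 kcal/mol.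

The climb to the saddle point is the next question. The calculation gives a barrier in electronic energy above the minimum at the reactant end of the path at M06-2X/def2-TZVP//B3LYP-D3(BJ)/def2-SVP in the gas phase that comes to 80.9 kcal/mol. Beside that stands a barrier in electronic energy above the minimum at the reactant end of the path at ωB97M-V/def2-TZVP//B3LYP-D3(BJ)/def2-SVP in the gas phase that comes to 78.5 kcal/mol. The third figure is a barrier in electronic energy above the minimum at the reactant end of the path at B3LYP-D3(BJ)/def2-SVP in the gas phase that comes to 76.3 kcal/mol. The blind forecast of 55.0 kcal/mol for the barrier in electronic energy above the minimum at the reactant end of the path at B3LYP-D3(BJ)/def2-SVP in the gas phase came out 21.3 kcal/mol too low.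

Next, the bond that has to break. The path opens with C8-N2 measuring 1.47 Å at the reactant end of the path. The optimised transition state has C8-N2 measuring 2.26 Å at the transition state. The forecast of 2.08 Å for C8-N2 came out 0.18 Å too short.

Then the ring closure at oxygen. The path closes with C8-O4 measuring 1.45 Å at the product end of the path. Back at the transition state there is C8-O4 measuring 2.26 Å at the transition state. The forecast of 1.92 Å for C8-O4 came out 0.34 Å too short.

For the new bond from nitrogen to carbon, the transition state carries N2-C5 measuring 1.50 Å, and the product end has N2-C5 measuring 1.42 Å at the product end of the path.

Now the electrons. Bond orders are Wiberg bond orders in the IAO basis and charges are IAO charges. The transition state has a bond order of 0.84 for N2-C5 at the transition state, a bond order of 0.29 for C8-O4 and a bond order of 0.31 for C8-N2. The carbonyl bond stands at a bond order of 1.21 for C5-O4. For the oxygen, the reactant end has O4 with a charge of -0.50 e at the reactant end of the path, and the transition state has O4 with a charge of -0.66 e at the transition state. For the carbon that trades nitrogen for oxygen, the reactant end has C8 with a charge of 0.11 e at the reactant end of the path, and the transition state has C8 with a charge of 0.21 e at the transition state.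

Now the distance covered. N2-C5 has covered 81% of the way to its product bond order. C8-N2 has covered 72% of the way to its product bond order. C8-O4 has covered 28% of the way to its product bond order. Along the path C8-O4 lags behind C8-N2, and along the path C8-O4 lags behind N2-C5. The path runs in one stage, with a synchronicity of 0.73 at the transition state. The three forming and breaking bonds have made 60% of their change in bond order on average at the transition state. The blind forecast that the transition state would be late holds: this is a late transition state.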